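On seeing `CC(C)[N:1]=[N+:4]=[N-:5].C[C:8]#[C:3]c1ccoc1>>CC(C)[n:1]1[n:4][n:5][c:3](-c2ccoc2)[c:8]1C` the forecaster mistakenly reasoned that N5 would be the more nucleophilic end of the azide and N1 the more electrophilic end, when in fact the substituted N1 is the more nucleophilic end and the terminal N5 the more electrophilic. It reasoned that the furyl ring on C3 could delocalize developing charge and radical character, whereas the methyl group on C8 would carry only itself. The isopropyl group on N1 should hold N1-C8 back further, next to that methyl group. The forecaster expected N5-C3 to be the shorter of the two forming bonds at the transition state.

How high should the barrier be? The forecaster judged an internal alkyne to be less reactive than a terminal one and reasoned that the furyl ring would offer only weak activation. The isopropyl and methyl groups should also nudge the barrier upward. The forecaster expected a free energy counted from a complex of the two molecules to stand above the electronic barrier.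

What should the transition state look like? The forecaster pictured a central transition state, midway along the path.

What do the structures themselves say? As drawn, from left to right, this step is a 1,3-dipolar cycloaddition of an azide to an alkyne.

Partner A is `CC(C)[N:1]=[N+:4]=[N-:5]`, which bears N1, N4 and N5, and partner B is `C[C:8]#[C:3]c1ccoc1`, which bears C3 and C8. N1 carries the isopropyl group, C3 carries the furan ring and C8 carries the methyl group. Two bonds form, N1-C8 and N5-C3, and the atoms N1, N4, N5, C3 and C8 make up the ring of the product.

How far apart do the reacting atoms stand at the saddle point? The optimised structure has a single imaginary frequency of 395i cm-1, and the ring of five reacting atoms has N1-C8 at 2.20 Å at the transition state. The forecast of 2.33 Å for N1-C8 turned out 0.13 Å too long, which counts as a hit. The second new bond appears in that structure as N5-C3 at 2.21 Å. The forecast of 2.16 Å for N5-C3 turned out 0.05 Å too short, which counts as a hit. The finished ring has N1-C8 at 1.37 Å at the product end of the path and N5-C3 at 1.37 Å.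

How far have the bonds come by then? Bond orders are Wiberg bond orders in the IAO basis and charges are IAO charges, at B3LYP-D3(BJ)/def2-SVP. Along the path the bonds change in one stage. The saddle point carries an N1-C8 bond order of 0.27 at the transition state and an N5-C3 bond order of 0.29. Within the old frameworks it carries an N1-N4 bond order of 1.46, an N4-N5 bond order of 2.12 and a C8-C3 bond order of 2.40. The two forming bonds have made 22% of their change in bond order on average. As for the look of the saddle point, the blind forecast that the transition state would be central does not hold: the transition state is early.

What does it cost to reach this point? Unless something else is named, an energy here is a free energy (low modes after Grimme, 1 atm) at ωB97M-V/def2-TZVP on geometries from B3LYP-D3(BJ)/def2-SVP in the gas phase and a barrier is counted from the complex of the two partners. The electronic distortion energy of partner A at B3LYP-D3(BJ)/def2-SVP in the gas phase, 18.2 kcal/mol, is larger than that of partner B, 11.0 kcal/mol. Set against that stands an electronic interaction energy of -14.2 kcal/mol between the two distorted partners at the transition state at B3LYP-D3(BJ)/def2-SVP in the gas phase.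

Where does the path end? Its two minima are separated by a -61.9 kcal/mol reaction energy in free energy (low modes after Grimme, 1 atm) between the minima at the two ends of the path at ωB97M-V/def2-TZVP//B3LYP-D3(BJ)/def2-SVP in the gas phase.

That leaves the climb in free energy from the complex. On the geometries optimised at B3LYP-D3(BJ)/def2-SVP, the saddle point's and those of the minima on both sides, the barrier in free energy (low modes after Grimme, 1 atm) above the complex of the two partners in the gas phase comes to 23.7 kcal/mol at B3LYP-D3(BJ)/def2-SVP, 25.9 kcal/mol at B3LYP-D3(BJ)/def2-TZVP, 27.8 kcal/mol at M06-2X/6-311+G(d,p), 26.4 kcal/mol at M06-2X/6-31G(d) and 27.3 kcal/mol at ωB97M-V/def2-TZVP. The blind forecast of 29.0 kcal/mol for the barrier in free energy (low modes after Grimme, 1 atm) above the complex of the two partners at ωB97M-V/def2-TZVP//B3LYP-D3(BJ)/def2-SVP in the gas phase turned out 1.7 kcal/mol too high, which counts as a hit.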